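The ring in which the bonds change has five atoms at the saddle point, and the reaction as drawn names them: `N#C[C:8]#[N+:7][O-:4].O=C1C=CC(=O)[CH:1]=[C:3]1Br>>N#C[C:8]1=[N:7][O:4][C@H:1]2C(=O)C=CC(=O)[C@@:3]12Br`. On the left stand two molecules. One is a nitrile oxide: its carbon C8 carries a cyano group and is triply bonded to N7, which bears a formal positive charge, and O4, singly bonded to N7, bears a formal negative charge. The other is a bromoquinone, a ring of six carbon atoms with two carbonyl groups at opposite positions and two carbon-carbon double bonds. One of these double bonds is C1-C3: C1 bears a hydrogen, C3 bears the bromine, and each is joined to a carbonyl carbon. The remaining double bond joins two ring carbons that bear hydrogen, and it stands unchanged on the right.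

The chain C8, N7, O4 has two ends, and the double bond C1-C3 has two ends, so two bonds must form. Which end goes to which is read off the product: C8 is bonded to C3, and O4 is bonded to C1. The cyano-bearing carbon and the bromine-bearing carbon are therefore neighbours in the product, and C3 now carries the bromine and three carbon neighbours: C8, C1 and a carbonyl carbon. In the same step C3-C1 drops to a single bond, and C8-N7 goes from triple as drawn to double. The formal charges on N7 and O4 are gone on the right, and the cyano group and both carbonyl groups stand as they stood on the left. The six-carbon ring survives, with C1 and C3 now shared with the newly closed ring, and both of them are stereocentres as drawn.

No structure was relaxed in a solvent: each number there rests on single points at the gas-phase geometries and is set against the gas phase; energies are electronic, at B3LYP-D3(BJ)/def2-SVP, the barrier counted from the complex of the two partners; 0.5 kcal/mol or less counts as about the same. The calculation gives this cycloaddition a barrier of 18.2 kcal/mol in the gas phase. The conductor-like model leaves the barrier unchanged to the tenth of a kcal/mol in acetonitrile and leaves it unchanged to the tenth of a kcal/mol in toluene: both count as about the same as in the gas phase. SMD raises the barrier by 0.3 kcal/mol in acetonitrile and raises it by 0.8 kcal/mol in toluene: the first counts as about the same as in the gas phase. For toluene SMD leaves the barrier 0.8 kcal/mol above the conductor-like model's, the larger of the two gaps between the models. The charges are IAO charges. The labelled atoms are C8, N7 and O4 of the nitrile oxide and C1 and C3 of the quinone ring, and the bonds that change at them are C8-C3 and O4-C1, which form, C3-C1, which drops to a single bond, and C8-N7, which goes from triple to double as drawn. At the transition state the labelled atoms bear 0.18 e less charge, signs aside, than at the reactant end of the path. Of every 100 steps computed alike whose labelled atoms bear over 0.10 e less charge, signs aside, at the transition state, acetonitrile in the conductor-like model lowers the barrier in 30, leaves it about the same in 35 and raises it in 35: this step is one of the 35 with about the same barrier; in SMD acetonitrile leaves this step's barrier about the same.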